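A: Begin with what the forecaster could see: two drawn structures, the list of bonds that change, the level, the medium and the question. It could see no number of the calculation. The step as drawn is `N[CH:9]1[N:3]=[CH:4]O[NH:7]1>>N/[CH:9]=[N:3]/[CH:4]1O[NH:7]1`.

B: Walk me through the drawing. Which atoms are joined at the start?

A: The reactant is a five-membered ring of C9, N3, C4, an oxygen and N7. C9 carries an amino group outside the ring, and C4-N3 is drawn as a double bond. The oxygen links C4 to N7, and N7 closes the ring by its bond to C9.

B: And at the other end?

A: C9-N7 breaks and N7-C4 forms, so N7 ends up bound to C4. C4-N3 drops to a single bond, and C9-N3 rises to a double bond. The new ring has three atoms: C4, the oxygen and N7. The amino group stays on C9. Nothing leaves, so one molecule simply reorganises itself.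

B: What did the forecaster make of that trade?

A: The forecaster reasoned that building a three-membered ring out of a comfortable five-membered one would cost a great deal. It expected a strongly uphill step. The transition state should then be late and resemble the product. N7 should have largely arrived at C4 and the bond to C9 should be mostly gone.

B: And the distances it committed to?

A: The forming N7-C4 distance should be short already. The breaking C9-N7 distance should be stretched a long way.

B: What about the height of the barrier?

A: The forecaster argued that a shift of this kind across a three-atom unit would carry a high electronic cost.

B: Now the calculation. How do the two ends of the path compare?

A: One convention, then: barriers are counted from the minimum at the reactant end of the path; unless something else is named they are given in electronic energy, in the gas phase, at M06-2X/def2-TZVP//B3LYP-D3(BJ)/def2-SVP. For the overall step the calculation has a reaction energy in electronic energy between the minima at the two ends of the path at M06-2X/def2-TZVP//B3LYP-D3(BJ)/def2-SVP in the gas phase that comes to 12.6 kcal/mol.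

B: And the saddle point? How high is it?

A: The saddle point carries a single imaginary frequency of 473i cm-1. With the saddle point and the minima on both sides kept as optimised at B3LYP-D3(BJ)/def2-SVP, the barrier in electronic energy above the minimum at the reactant end of the path in the gas phase comes to 59.4 kcal/mol at B3LYP-D3(BJ)/def2-SVP, 62.8 kcal/mol at ωB97M-V/def2-TZVP and 64.3 kcal/mol at M06-2X/def2-TZVP. The blind forecast of 48.0 kcal/mol for the barrier in electronic energy above the minimum at the reactant end of the path at M06-2X/def2-TZVP//B3LYP-D3(BJ)/def2-SVP in the gas phase came out 16.3 kcal/mol too low.

B: Take the geometry next. Which atoms make up the ring at the saddle point?

A: The reacting atoms C9, N3, C4 and N7 form a ring of four atoms at the transition state.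

B: Begin with the bond that breaks.

A: The optimised structures have C9-N7 measuring 1.50 Å at the reactant end of the path and C9-N7 measuring 2.37 Å at the transition state. The forecast of 2.15 Å for C9-N7 came out 0.22 Å too short.

B: The bond that forms?

A: Here the saddle point has N7-C4 measuring 2.05 Å, and the other end has N7-C4 measuring 1.44 Å at the product end of the path. The blind forecast of 1.85 Å for N7-C4 at the transition state came out 0.20 Å too short.

B: Put the two side by side.

A: C9-N7 at the transition state, 2.37 Å, is longer than N7-C4, 2.05 Å.

B: What does the motion across the saddle point do with them?

A: N7-C4 makes up 57% of the stretching of the two forming and breaking bonds in the imaginary mode, and C9-N7 makes up 43% of the stretching of the two forming and breaking bonds in the imaginary mode.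

B: Which measures speak to the bonding itself?

A: Bond orders and charges. Bond orders are Wiberg bond orders in the IAO basis and charges are IAO charges, at B3LYP-D3(BJ)/def2-SVP. The migrating atom and its new partner start with N7 with a charge of -0.26 e at the reactant end of the path and C4 with a charge of 0.19 e. The saddle point has N7 with a charge of -0.49 e at the transition state and C4 with a charge of 0.31 e.

B: And the bond orders there?

A: For the two bonds that form and break, the calculation has N7-C4 with a bond order of 0.26 and C9-N7 with a bond order of 0.30. For the two bonds of N3, the saddle point has C4-N3 with a bond order of 1.56 and C9-N3 with a bond order of 1.28.

B: How far has each of the first pair come?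

A: N7-C4 has covered 26% of the way to its product bond order, and C9-N7 has covered 70% of the way to its product bond order. At the transition state, C9-N7 is further along than N7-C4, and along the path C9-N7 changes before N7-C4. Along the path the bonds change in one stage. The two forming and breaking bonds have made 48% of their change in bond order on average at the transition state.

B: Where does that place the transition state on the path?

A: The blind forecast that the transition state would be late does not hold: this is a central transition state.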